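Look at the drawn structures before anything else. Partner A is `[H]/[C-:4]=[N+:1](C)\N=C(\C)N`, which bears N1 and C4, and partner B is `[H][H]`, which bears Ha and Hb. In `[H]/[C-:4]=[N+:1](C)\N=C(\C)N`, C4 carries one hydrogen and a formal negative charge, and it is drawn with a double bond to N1, which is formally positive. N1 also bears a methyl group and a second nitrogen, and that nitrogen is doubly bonded to a carbon with a methyl and an amino group. What has to happen? Compare with the product `C/C(N)=N/[N:1](C)[CH3:4]`. C4-Hb forms, C4-Ha forms, and Hb-Ha breaks. C4-N1 drops to a single bond.

What would you expect without a computer? The forecaster pictured C4 as a carbene-like carbon with a filled lone pair and an empty orbital fed by N1. It reasoned that dihydrogen would approach the empty orbital, and that the lone pair would then reach for the other hydrogen. The forecaster argued that a single nitrogen tied into the neighbouring unsaturated arm should feed C4 only weakly. It concluded that the strong bond of dihydrogen would still have to stretch and would keep the barrier clearly above zero. The forecaster thought that this bond would be stretched markedly at the saddle point while C4-Ha would still be long. It expected the breaking bond to be the more advanced of the two.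

Now the optimised saddle point. Three of the named atoms, C4, Ha and Hb, form a ring there, and it has lengths of 2.03 Å for C4-Hb and 1.23 Å for C4-Ha and 1.10 Å for Hb-Ha at the transition state. For the carbon end, the forecast of 1.55 Å for C4-Ha came out 0.32 Å too long. The forecast of 0.95 Å for Hb-Ha came out 0.15 Å too short, which counts as a hit.

How far has each bond come? One convention is needed here: bond orders are Wiberg bond orders in the IAO basis and charges are IAO charges, at B3LYP-D3(BJ)/def2-SVP. In those terms Hb-Ha stands at 68% of its change in bond order at the transition state, and C4-Ha stands at 66% of its change in bond order. On the question of which is further, the blind forecast that Hb-Ha would be further along than C4-Ha at the transition state does not hold: at the transition state, Hb-Ha and C4-Ha are about equally far along. And the third bond? C4-Hb stands at 37% of its change in bond order at the transition state, and along the path C4-Hb lags behind C4-Ha.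

What does it cost to shape each partner? Note that barriers are counted from the complex of the two partners; unless something else is named they are given in electronic energy, in the gas phase, at ωB97M-V/def2-TZVP//B3LYP-D3(BJ)/def2-SVP. The analysis of the two fragments says that the electronic distortion energy of partner A at B3LYP-D3(BJ)/def2-SVP in the gas phase, 3.1 kcal/mol, is smaller than that of partner B, 25.2 kcal/mol.

How high is the climb? The calculation finds a barrier of 20.2 kcal/mol in electronic energy above the complex of the two partners at ωB97M-V/def2-TZVP//B3LYP-D3(BJ)/def2-SVP in the gas phase. Regarding that height, the blind forecast of 23.0 kcal/mol for the barrier in electronic energy above the complex of the two partners at ωB97M-V/def2-TZVP//B3LYP-D3(BJ)/def2-SVP in the gas phase came out 2.8 kcal/mol too high. Where does the step end? The path closes with a reaction energy in electronic energy between the minima at the two ends of the path at ωB97M-V/def2-TZVP//B3LYP-D3(BJ)/def2-SVP in the gas phase that comes to -50.5 kcal/mol.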